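`CC(C)[C:1](C)=[C:8]=O.FC(F)[CH:3]=[O:5]`

Which of the bonds among C1, C8, C3 and O5 have to be made, and which broken, in `CC(C)[C:1](C)=[C:8]=O.FC(F)[CH:3]=[O:5]>>CC(C)[C@:1]1(C)[C:8](=O)[O:5][C@@H:3]1C(F)F`?

The step drawn here, read from left to right, is a [2+2] cycloaddition of a ketene with a carbonyl compound to a beta-lactone.

What stands on the left side? One molecule is the ketene `C[C:1](=[C:8]=O)C(C)C`. Its C8 is a carbon with two double bonds, one to C1 and one to an oxygen atom that carries no label. The other molecule is the aldehyde `[O:5]=[CH:3]C(F)F`, difluoroacetaldehyde, whose C3 is doubly bonded to O5.

What stands on the right side? There is one molecule, the beta-lactone `CC(C)[C@]1(C)C(=O)O[C@@H]1C(F)F`, and its ring has four members.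

Which bonds are new there, and which are gone? C1-C3 forms and joins the ketene's substituted carbon to the aldehyde carbon. C8-O5 forms and joins the ketene's central carbon to the aldehyde oxygen. No sigma bond is lost anywhere in the drawing. What goes is the double bond in two places: C1-C8 drops to a single bond, and C3-O5 drops to a single bond.

What sits at the reacting atoms? C1 carries a methyl group and an isopropyl group, and C3 carries a hydrogen atom and a difluoromethyl group. On the left side neither C1 nor C3 is a stereocentre. On the right side both are, each drawn with a definite configuration. C1 has become a quaternary carbon. C8 is now the carbonyl carbon of the lactone, and O5 is its ring oxygen.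

Both reaction energies are differences between the separate, relaxed molecules of the two sides, product side less reactant side; the geometries, the harmonic frequencies and the energies all come from one level, B3LYP-D3(BJ)/def2-SVP in the gas phase; the class is one in which two molecules become one.

In electronic energy the reaction energy is -39.8 kcal/mol, with zero-point energy -34.9 kcal/mol: this step's correction comes to +4.9 kcal/mol.

The correction is a change in zero-point energy, the energy that every vibration keeps even at absolute zero: two molecules end as one, so free motion has turned into further vibrations, and the product side holds more zero-point energy.

Across all classes, over 22,029 computed steps in which two molecules become one (none larger than 28 non-hydrogen atoms), the middle one of the corrections is +4.5 kcal/mol; four in five stay between +3.4 kcal/mol and +5.6 kcal/mol; so a step of no known class is estimated by its electronic reaction energy plus 4.5 kcal/mol, with 1.1 kcal/mol as the margin. That count is mostly of cycloadditions, though, and a whole class of any kind can lie outside its margin.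

+4.8 kcal/mol is the median correction of 383 counted steps of this one class; four in five of them lie from +4.2 kcal/mol to +5.2 kcal/mol; this step lies inside that range.

For a further step of the class: add 4.8 kcal/mol to its electronic reaction energy to obtain the one with zero-point energy; margin 0.6 kcal/mol, that range's farthest reach from its median; the two margins come from how far the corrections scatter; the error of the level itself is in neither.

Worked on this step, the rule by the count of molecules gives -35.3 kcal/mol; computed: -34.9 kcal/mol; 0.4 kcal/mol apart, inside the count's margin of 1.1 kcal/mol.

The class's rule on this step: -39.8 kcal/mol plus 4.8 kcal/mol gives -35.0 kcal/mol, 0.1 kcal/mol from the computed -34.9 kcal/mol, inside the class's margin of 0.6 kcal/mol; here the class's rule comes nearer.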